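The question is which bonds change in `O=C[C:2]#[N+:7][S-:6].CC[C:3]#[C:9]C(=O)OC>>CC[c:3]1[s:6][n:7][c:2](C=O)[c:9]1C(=O)OC` and how high the barrier of this step is. Two new bonds have to be made, C2-C9 and S6-C3, and no bond breaks outright. C2-N7 and C9-C3 remain as links between the same atoms, but each is drawn as a triple bond in a reactant and as a ring bond in the product.

The nitrile sulfide `O=C[C:2]#[N+:7][S-:6]` offers a chain of three reacting atoms: C2 carries the formyl group and is triple-bonded to N7, and N7 is bonded to S6. As drawn, N7 bears the formal positive charge and S6 the formal negative charge. The ends of this chain are C2 and S6, and these are the atoms that take up the new bonds. The alkyne `CC[C:3]#[C:9]C(=O)OC` offers its two triple-bonded carbons: C3 carries the ethyl group and C9 carries the methyl ester group. The two alkyne carbons bear different groups, so two orientations of the partners can be drawn. The reaction as drawn takes one of them: C2 bonds to the ester-bearing carbon C9, and S6 bonds to the ethyl-bearing carbon C3.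

The product `CC[c:3]1[s:6][n:7][c:2](C=O)[c:9]1C(=O)OC` is an isothiazole, a five-membered ring of sulfur, nitrogen and three carbons. Going round it, S6 is bonded to N7 and C3, N7 to C2, C2 to C9, and C9 to C3. The formal charges of the nitrile sulfide are absent from this neutral ring. The formyl and ester groups stand on the neighbouring ring carbons C2 and C9, and the ethyl group stands on C3, next to S6. Both new bonds belong to the same step, which leaves one saddle point to ask about. How high is it?

Energies are electronic, at B3LYP-D3(BJ)/def2-SVP; the barrier is counted from the complex of the two partners; each number in a solvent rests on single points at the gas-phase geometries and is set against the gas phase; 0.5 kcal/mol or less counts as about the same. For this step the calculation finds a barrier of 10.3 kcal/mol in the gas phase. For acetonitrile, the conductor-like model raises the barrier by 1.1 kcal/mol; SMD raises it by 1.7 kcal/mol. For toluene, the conductor-like model raises the barrier by 0.5 kcal/mol; SMD raises it by 1.1 kcal/mol: the first counts as about the same as in the gas phase. In the conductor-like model the barrier comes out 0.6 kcal/mol higher in acetonitrile than in toluene. The new bond C2-C9 joins carbon to carbon, and the new bond S6-C3 joins sulfur to carbon. The charges are IAO charges. The labelled atoms are C2, N7 and S6 of the nitrile sulfide and C3 and C9 of the alkyne, where C2-C9 and S6-C3 form and C2-N7 and C9-C3 change their bond order. At the transition state the labelled atoms bear 0.16 e more charge, signs aside, than at the reactant end of the path. In every 100 steps computed alike whose labelled atoms bear over 0.10 e more charge, signs aside, at the transition state, acetonitrile in the conductor-like model lowers the barrier in 64, raises it in 15 and leaves it about the same in 21: this step belongs to the 15 with the higher barrier; in SMD acetonitrile raises this step's barrier.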